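In `[S-]/[C:8]([NH+:3]1CCC1)=[N:7]\c1ccccc1.[OH2:4]>>S=[C:8]([N:3]1CCC1)[NH:7]c1ccccc1.[OH2:4]`, the bonds that have to form are H3-O4 and N7-H4, and the bonds that have to break are H3-N3 and O4-H4. As drawn, from left to right, this step is a proton transfer step of an addition of a nitrogen nucleophile to a heterocumulene (the proton moves in the zwitterion over one relay molecule). Read off the drawing, N3 carries H3 and the positive formal charge and stands in a four-membered ring, the sulfur carries the negative formal charge, and N7 carries the phenyl ring. The partner `[OH2:4]` ends the step as the same molecule, with H3 in place of H4 on O4. As drawn, N7-C8 drops to a single bond, and the carbon-sulfur bond ends double.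

A sceptic wants three things settled before trusting any figure for this step. What kind of energy is being quoted? From which zero is it counted? How far does the answer depend on those two choices?

Start with one convention. What follows is electronic energy at ωB97M-V/def2-TZVP on geometries from B3LYP-D3(BJ)/ma-def2-SVP (with p functions on hydrogen) in a conductor-like polarizable continuum model of water, with each barrier counted from the separated molecules, wherever nothing else is named; the geometries were optimised in that medium too. On that footing the saddle point stands at a barrier of 6.7 kcal/mol above the separated molecules, in electronic energy at ωB97M-V/def2-TZVP//B3LYP-D3(BJ)/ma-def2-SVP (with p functions on hydrogen) in a conductor-like polarizable continuum model of water.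

A bare electronic energy leaves out the vibrations of the nuclei. What does the zero-point energy do to it? The calculation places the saddle point at a barrier of 5.6 kcal/mol above the separated molecules, in electronic energy with zero-point energy at ωB97M-V/def2-TZVP//B3LYP-D3(BJ)/ma-def2-SVP (with p functions on hydrogen) in a conductor-like polarizable continuum model of water. The enthalpy count arrives at a barrier of 4.2 kcal/mol above the separated molecules, in enthalpy at ωB97M-V/def2-TZVP//B3LYP-D3(BJ)/ma-def2-SVP (with p functions on hydrogen) in a conductor-like polarizable continuum model of water.

A rate asks for one further quantity. The term of activation that transition state theory puts into the rate constant is the difference, at constant temperature and pressure, between the transition state and the starting state. For this kind of energy the step has a barrier of 17.0 kcal/mol above the separated molecules, in free energy (harmonic, 1 atm) at ωB97M-V/def2-TZVP//B3LYP-D3(BJ)/ma-def2-SVP (with p functions on hydrogen) in a conductor-like polarizable continuum model of water. Does the treatment of the soft vibrations matter? With low modes handled after Grimme, the step has a barrier of 16.3 kcal/mol above the separated molecules, in free energy (low modes after Grimme, 1 atm) at ωB97M-V/def2-TZVP//B3LYP-D3(BJ)/ma-def2-SVP (with p functions on hydrogen) in a conductor-like polarizable continuum model of water. Which standard state is meant? The alternative gives a barrier of 15.1 kcal/mol above the separated molecules, in free energy (harmonic, 1 M) at ωB97M-V/def2-TZVP//B3LYP-D3(BJ)/ma-def2-SVP (with p functions on hydrogen) in a conductor-like polarizable continuum model of water. With the Grimme treatment as well, the step shows a barrier of 14.4 kcal/mol above the separated molecules, in free energy (low modes after Grimme, 1 M) at ωB97M-V/def2-TZVP//B3LYP-D3(BJ)/ma-def2-SVP (with p functions on hydrogen) in a conductor-like polarizable continuum model of water.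

Every barrier so far starts from the separated molecules. Yet the two partners also form a complex. What does the count look like from there? Electronic energy gives a barrier of 12.7 kcal/mol above the complex of the two partners, in electronic energy at ωB97M-V/def2-TZVP//B3LYP-D3(BJ)/ma-def2-SVP (with p functions on hydrogen) in a conductor-like polarizable continuum model of water. Free energy gives a barrier of 11.2 kcal/mol above the complex of the two partners, in free energy (harmonic, 1 atm) at ωB97M-V/def2-TZVP//B3LYP-D3(BJ)/ma-def2-SVP (with p functions on hydrogen) in a conductor-like polarizable continuum model of water. How far apart do the two zeros lie? Counted from the complex of the two partners the barrier in electronic energy at B3LYP-D3(BJ)/ma-def2-SVP (with p functions on hydrogen) in a conductor-like polarizable continuum model of water is 7.4 kcal/mol higher than counted from the separated molecules. The depth of the complex is no sharp number here: in a double-zeta basis close partners borrow each other's basis functions, and that lowers both the complex and the transition state by a few kcal/mol against the separated molecules.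

Where does the step lead? The path ends with a reaction energy of -14.2 kcal/mol between the minima at the two ends of the path, in electronic energy at B3LYP-D3(BJ)/ma-def2-SVP (with p functions on hydrogen) in a conductor-like polarizable continuum model of water. The step ends with a reaction energy of -13.7 kcal/mol between the minima at the two ends of the path, in electronic energy at ωB97M-V/def2-TZVP//B3LYP-D3(BJ)/ma-def2-SVP (with p functions on hydrogen) in a conductor-like polarizable continuum model of water.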